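`O=[N+]([O-])c1cc[c:9]([S@@+:1]([CH2-:2])[CH2:8][CH3:5])cc1`

Look at the sulfur atom S1, and you will see three groups on it. C2 is a methylene carbon with a formal negative charge, C8 starts an ethyl group, and C9 belongs to a benzene ring that carries a nitro group opposite the sulfur. S1 itself has a formal positive charge. And next to C8? That is C5, the end carbon of the ethyl group, and one of its hydrogens is H5. Here is the step as drawn: `O=[N+]([O-])c1cc[c:9]([S@@+:1]([CH2-:2])[CH2:8][CH3:5])cc1>>O=[N+]([O-])c1cc[c:9]([S:1][CH3:2])cc1.[CH2:8]=[CH2:5]`. What must change? H5-C2 forms, H5-C5 and C8-S1 break, and C5-C8 rises to a double bond.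

As drawn, from left to right, this step is an alpha',beta elimination of a free sulfonium ylide over five centres, the ylide carbon taking the beta hydrogen, giving an alkene and a sulfide.

The saddle point and the minima on both sides were optimised at B3LYP-D3(BJ)/def2-SVP in gas phase, and every other level you meet today is a single point on those geometries. Two questions stand open for you. How high is the barrier at each level, and what reaction energy goes with it? Barriers are counted from the reactant at its lowest located minimum; unless something else is named they are given in electronic energy, in the gas phase, at B3LYP-D3(BJ)/def2-SVP.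

Begin with the level of the geometry, where the calculation finds a barrier of 12.3 kcal/mol in electronic energy above the reactant at its lowest located minimum at B3LYP-D3(BJ)/def2-SVP in the gas phase. Beside it stands a -31.4 kcal/mol reaction energy in electronic energy between the separate, relaxed molecules of the two sides at B3LYP-D3(BJ)/def2-SVP in the gas phase.

What do you get when the dispersion term is taken away? The answer is a barrier of 12.2 kcal/mol in electronic energy above the reactant at its lowest located minimum at B3LYP/def2-SVP//B3LYP-D3(BJ)/def2-SVP in the gas phase, paired with a -37.9 kcal/mol reaction energy in electronic energy between the separate, relaxed molecules of the two sides at B3LYP/def2-SVP//B3LYP-D3(BJ)/def2-SVP in the gas phase. At B3LYP-D3(BJ)/def2-SVP, in electronic energy, the D3(BJ) dispersion term moves the barrier, counted from the reactant at its lowest located minimum, by 0.1 kcal/mol, which counts as about the same.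

Now put the dispersion term back and change the basis set. You get a barrier of 15.7 kcal/mol in electronic energy above the reactant at its lowest located minimum at B3LYP-D3(BJ)/def2-TZVP//B3LYP-D3(BJ)/def2-SVP in the gas phase, paired with a -29.0 kcal/mol reaction energy in electronic energy between the separate, relaxed molecules of the two sides at B3LYP-D3(BJ)/def2-TZVP//B3LYP-D3(BJ)/def2-SVP in the gas phase. In electronic energy in the gas phase, the change from B3LYP-D3(BJ)/def2-SVP to B3LYP-D3(BJ)/def2-TZVP//B3LYP-D3(BJ)/def2-SVP raises the barrier, counted from the reactant at its lowest located minimum, by 3.4 kcal/mol.

Next, take a new functional and a new basis set at once. They give a barrier of 16.9 kcal/mol in electronic energy above the reactant at its lowest located minimum at M06-2X/6-31G(d)//B3LYP-D3(BJ)/def2-SVP in the gas phase, paired with a -32.6 kcal/mol reaction energy in electronic energy between the separate, relaxed molecules of the two sides at M06-2X/6-31G(d)//B3LYP-D3(BJ)/def2-SVP in the gas phase. In electronic energy in the gas phase, the change from B3LYP-D3(BJ)/def2-SVP to M06-2X/6-31G(d)//B3LYP-D3(BJ)/def2-SVP raises the barrier, counted from the reactant at its lowest located minimum, by 4.6 kcal/mol.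

One more functional remains, taken with two basis sets. With the first, you get a barrier of 16.7 kcal/mol in electronic energy above the reactant at its lowest located minimum at ωB97X-D/def2-SVP//B3LYP-D3(BJ)/def2-SVP in the gas phase, paired with a -31.1 kcal/mol reaction energy in electronic energy between the separate, relaxed molecules of the two sides at ωB97X-D/def2-SVP//B3LYP-D3(BJ)/def2-SVP in the gas phase. In electronic energy in the gas phase, the change from B3LYP-D3(BJ)/def2-SVP to ωB97X-D/def2-SVP//B3LYP-D3(BJ)/def2-SVP raises the barrier, counted from the reactant at its lowest located minimum, by 4.4 kcal/mol. With the second, you get a barrier of 20.3 kcal/mol in electronic energy above the reactant at its lowest located minimum at ωB97X-D/def2-TZVP//B3LYP-D3(BJ)/def2-SVP in the gas phase, paired with a -27.8 kcal/mol reaction energy in electronic energy between the separate, relaxed molecules of the two sides at ωB97X-D/def2-TZVP//B3LYP-D3(BJ)/def2-SVP in the gas phase. In electronic energy in the gas phase, the change from B3LYP-D3(BJ)/def2-SVP to ωB97X-D/def2-TZVP//B3LYP-D3(BJ)/def2-SVP raises the barrier, counted from the reactant at its lowest located minimum, by 8.0 kcal/mol.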